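What could the forecaster see, and what was hidden from it? It saw the structures, the bonds that change, the level and the medium, and it saw no number of the calculation. The reaction lay before it like this: `c1ccc(COc2ccc(cc2C#N)[C@H]2CC[C@@H](C(N)=O)[N:1]2CCC[CH2:8][Br:6])c(F)c1>>c1([C@@H]2[N+:1]3([C@H](C(N)=O)CC2)[CH2:8]CCC3)ccc(OCc2c(F)cccc2)c(C#N)c1.[Br-:6]`. The drawing shows a ring closure in which an amine drives out bromide from its own chain. The reactant holds a five-membered ring with one nitrogen in it. That nitrogen, N1, also carries a chain of four carbons, and the terminal carbon C8 bears Br6. N1-C8 forms and C8-Br6 breaks. On the product side N1 carries a positive charge and bromide stands apart as an anion.

What can be reasoned from that alone? The forecaster reasoned that the gas phase would leave the separating ions unstabilised, so the transition state would have to pay for charge separation. It thought the two substituted ring carbons beside N1 would hinder the attack. It reasoned that the carboxamide would slightly lower the nucleophilicity of N1 and that the short tether would keep the attack from being perfectly linear. The forecaster argued that closing a five-membered ring should be a favoured mode and that bromide should leave well. The amide hydrogens could reach the departing bromide and stabilise its charge. The forecaster concluded that hindrance and this internal stabilisation would roughly cancel. It expected the carbon-bromine bond to be well stretched at the transition state and the new nitrogen-carbon bond to be fairly short, though longer than in the finished ammonium.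

What has to be known now is the height itself, and what stands behind any figure for it. The origin of the geometries and energies is OrbMol v2 (a neural network potential). Gas-phase electronic energy is meant, counted from the minimum on the reactant side. The computation returns a 36.8 kcal/mol barrier. The blind forecast of 25.0 kcal/mol for the barrier lies 11.8 kcal/mol under the calculated value. One starting conformer stands behind the barrier.

And what of the balance between the two sides? The step as drawn carries a reaction energy of 3.4 kcal/mol, between the path's two minima, where the products stay together as an ion pair.

Which reference lengths does the geometry need? The reactant has a C8-Br6 separation of 1.95 Å at the path's reactant end, and the product has an N1-C8 distance of 1.51 Å at the path's product end.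

How much of each bond is present at the saddle point? Wiberg bond orders were taken from GFN2-xTB. The transition state shows a bond order of 0.34 for N1-C8 at the saddle point beside a bond order of 0.55 for C8-Br6.

What is the distance from N1 to C8 there? The computed structure has an N1-C8 length of 2.01 Å at the transition state. The forecast of 2.03 Å for N1-C8 is 0.02 Å longer than the calculated value.

And the distance from C8 to Br6? The same saddle point shows C8-Br6 of length 2.48 Å at the saddle. The guess of 2.55 Å for C8-Br6 is 0.07 Å longer than the calculated value. The potential stands in for ωB97M-V with def2-TZVPD. The uphill reaction energy belongs to the gas phase. A polar solvent stabilises the ammonium and bromide ions, and there such a ring closure runs downhill.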